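What sits on the atoms that react in this step, and which of them join?

Read the groups straight off the drawing, `COC(=O)[C:6]#[N+:4][N-:5]C.COC(=O)CC[C:2]#[CH:9]>>COC(=O)CC[c:2]1[c:6](C(=O)OC)[n:4][n:5](C)[cH:9]1`, where the left side holds the two molecules and the right side the one product.

The step drawn here, read from left to right, is a 1,3-dipolar cycloaddition of a nitrile imine to an alkyne.

On the left, one molecule, `C[N-:5][N+:4]#[C:6]C(=O)OC`, contains a row of three reacting atoms: C6, N4 and N5. C6 carries a methyl ester group through that group's carbonyl carbon and is joined to N4 by a triple bond. N4 carries the formal positive charge and has no substituent beyond its neighbours C6 and N5. N5 carries the formal negative charge and a methyl group.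

The other molecule, `[CH:9]#[C:2]CCC(=O)OC`, has its triple bond between C2 and C9. C9 is the chain end and carries one hydrogen. C2 carries a chain of two methylene groups, and that chain ends in another methyl ester group.

The right side is a single molecule, `COC(=O)CC[c:2]1[cH:9][n:5](C)[n:4][c:6]1C(=O)OC`, uncharged as drawn, with one five-membered ring of three carbons and two nitrogens. Two bonds form: C6-C2 forms between the ester-bearing carbon and the chain-bearing carbon, and N5-C9 forms between the methyl-bearing nitrogen and the hydrogen-bearing carbon. No bond is gone outright. C6 and N4 stay joined as ring neighbours, and so do C2 and C9, each pair having given up its triple bond for a ring bond. The ester group on C6 and the two-methylene chain on C2 stand on adjacent ring atoms, and the methyl group on N5 and the hydrogen on C9 do too.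

The energies are electronic, in the gas phase; the two levels differ in how the energy is computed, not in the structures: the geometries are those of B3LYP-D3(BJ)/def2-SVP; each reaction energy is taken between the separate, relaxed molecules of the two sides.

At B3LYP-D3(BJ)/def2-SVP this step's reaction energy is -116.1 kcal/mol; at B3LYP-D3(BJ)/def2-TZVP it is -106.3 kcal/mol: a shift of +9.8 kcal/mol.

Within the class, over 384 counted steps, the median shift is +8.7 kcal/mol and eight of ten fall between +7.9 kcal/mol and +10.2 kcal/mol; among those counted, this step lies inside that span.

As to a further step of the class, its reaction energy at B3LYP-D3(BJ)/def2-SVP plus 8.7 kcal/mol stands for the one at B3LYP-D3(BJ)/def2-TZVP; 1.5 kcal/mol is the margin, as far as that span reaches from the median; the margin is on the shift between the two levels alone, not on how accurate either level is.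

This step by the rule: -116.1 kcal/mol plus 8.7 kcal/mol comes to -107.4 kcal/mol; the value computed at B3LYP-D3(BJ)/def2-TZVP is -106.3 kcal/mol, a gap of 1.1 kcal/mol, inside the margin.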